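In `Br[C:2]#[CH:6].C[BH:5]C>>C[B:5](C)[C:2](Br)=[CH2:6]`, a bromine sits on C2 of the triple bond, C6 at the other end carries a hydrogen of its own, and two methyl groups sit on B5 beside H5. As drawn, from left to right, this step is a hydroboration of an alkyne by a free monomeric borane, boron and hydrogen adding to one side over four centres. The left side has two molecules: bromoethyne, `[CH:6]#[C:2]Br`, and dimethylborane, `C[BH:5]C`. The right side has one, `[CH2:6]=[C:2](Br)[B:5](C)C`, an alkene with a methylene end at C6. Two bonds are new on that side. C2-B5 forms, which joins boron to the carbon bearing the bromine. C6-H5 forms, which gives C6 its second hydrogen. One bond is gone: B5-H5 breaks. C2-C6 is drawn triple in `[CH:6]#[C:2]Br` and double in `[CH2:6]=[C:2](Br)[B:5](C)C`. B5 and H5, neighbours on the left, stand on the right on neighbouring atoms, C2 and C6 in turn. B5 has three bonds on the left and three on the right, one of them now going to C2 in place of H5. The class is one in which two molecules become one; both reaction energies are taken between the separate, relaxed molecules of the two sides, the reactant side's energy being taken off the product side's; energies, geometries and harmonic frequencies alike come from B3LYP-D3(BJ)/def2-SVP, gas phase; free energies are for ideal gases at 298.15 K, each species at 1 atm. This step has an electronic reaction energy of -63.3 kcal/mol; in free energy it stands at -50.2 kcal/mol: a correction of +13.1 kcal/mol. The entropy term alone comes to +9.7 kcal/mol: the product is one molecule where two moved and turned freely, and that motion is now vibration; beside the entropy term stands +3.4 kcal/mol of zero-point energy and thermal enthalpy. Across all classes, over 22,021 computed steps in which two molecules become one (none larger than 28 non-hydrogen atoms), the correction has a median of +18.1 kcal/mol, and four in five lie between +16.1 kcal/mol and +19.7 kcal/mol; so a step of no known class is estimated by its electronic reaction energy plus 18.1 kcal/mol, with 2.0 kcal/mol as the margin. That margin comes from the classes counted, most of them cycloadditions, and does not hold for every class: many steps that join two molecules add only about 15 kcal/mol. Set apart as this class, 104 counted steps show a median correction of +15.4 kcal/mol, with +13.8 kcal/mol to +16.6 kcal/mol for four in five; this step lies under that range. The reaction energy in free energy of a further step of this class is estimated by its electronic reaction energy plus 15.4 kcal/mol, the margin being 1.6 kcal/mol, that range's farthest reach from its median; what the margin covers is the correction's spread, not the error of a reaction energy. On this step, by the count of molecules alone, -63.3 kcal/mol plus 18.1 kcal/mol gives -45.2 kcal/mol, 5.0 kcal/mol from the computed -50.2 kcal/mol: outside the count's margin of 2.0 kcal/mol. Worked with the class's median, -63.3 kcal/mol plus 15.4 kcal/mol comes to -47.9 kcal/mol, 2.3 kcal/mol from the computed -50.2 kcal/mol, outside the class's margin of 1.6 kcal/mol; on this step the class's rule is the closer of the two.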